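How much does the barrier of a step like this one depend on the kind of calculation, and what should I allow for on the next step of its kind?

Start with what sits on the reacting atoms in the step as drawn, `CC(NO)[CH:4](N)[CH2:9][NH2:6]>>[NH2+:6]=[CH-:9].CC(NO)[CH2:4]N`.

The steps of one class all share one pattern of changing bonds between the same elements; in this step a carbon-hydrogen bond forms, a carbon-carbon bond breaks, a carbon-hydrogen bond breaks and a carbon-nitrogen single bond becomes a double bond; the members are steps that start from one molecule, taken from two public data sets and computed anew.

For the class it counts which bonds change and which of them share an atom, nothing else in the molecule; no member has more than 10 non-hydrogen atoms.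

The reactant, `CC(NO)[CH:4](N)[CH2:9][NH2:6]`, is an open chain of four carbons. C9 is its methylene end: it bears the amino group of N6, two hydrogens, one of them H9, and its bond to C4. C4 bears a second amino group and one hydrogen of its own. Next to C4 stands a carbon that carries a methyl group and a hydroxyamino group.

In this step, H9 passes from C9 to C4: C9-H9 breaks and C4-H9 forms. C4-C9 breaks as well, and the one molecule comes apart into two. C9-N6 rises to a double bond. At the saddle point, three of the four named atoms form a ring, and the other labelled atom lies outside it.

In the small product, `[CH-:9]=[NH2+:6]`, C9 bears one hydrogen and a formal negative charge, and N6 bears two hydrogens and a formal positive charge. In the other product, `CC([CH2:4]N)NO`, C4 is a new methylene end that bears the amino group and the former H9.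

Both barriers are electronic energies in the gas phase, counted from the minimum at the reactant end of the path, on geometries from B3LYP-D3(BJ)/def2-SVP.

+7.3 kcal/mol: by so much this step's barrier moves from B3LYP-D3(BJ)/def2-SVP, 74.9 kcal/mol, to ωB97M-V/def2-TZVP, 82.2 kcal/mol.

The 94 steps of its class computed alike show +5.3 kcal/mol in the median for that change, eight of ten between +0.8 kcal/mol and +9.3 kcal/mol: this step lies inside that span.

What carries over to a next step computed alike is the barrier at B3LYP-D3(BJ)/def2-SVP plus the class's median, with an allowance of 4.5 kcal/mol, as an estimate of the barrier at ωB97M-V/def2-TZVP: the sum lay that near in eight of ten or more of the steps counted.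

Left as it stands, this step's 74.9 kcal/mol at B3LYP-D3(BJ)/def2-SVP lies 7.3 kcal/mol from its barrier at ωB97M-V/def2-TZVP; once the median is added the distance is 2.0 kcal/mol (the sum: 80.2 kcal/mol): within the allowance.

This step is one of the 94 steps counted.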